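The bonds to be made and broken in this step are named by the atom labels of `C[C:9](C)(C)[CH:4]=O.O=[C:2]=[CH2:5]>>C[C:9](C)(C)[C:2](=O)[CH2:5][CH:4]=O`. Two carbon-carbon bonds form, a carbon-carbon bond breaks and a carbon-carbon double bond becomes a single bond: this step and the other members of its class, steps that start from two molecules, taken from a public data set and computed anew, share this pattern of bonds. The class takes in which changing bonds share an atom and leaves out all else in a structure; in size the members go up to 10 non-hydrogen atoms. The aldehyde `C[C:9](C)(C)[CH:4]=O` carries at its carbonyl carbon C4 one hydrogen, a doubly bonded oxygen and the quaternary carbon C9, and C9 bears three methyl groups. The ketene `O=[C:2]=[CH2:5]` is a chain of three heavy atoms: the methylene end C5, the central carbon C2 and an oxygen, with a double bond on each side of C2. C9-C4 breaks, and the tert-butyl group is separated from C4. C9-C2 forms and joins that group to the central carbon of the ketene. C5-C4 forms and joins the methylene end to the aldehyde carbon. C5-C2 drops to a single bond. At the saddle point the reacting atoms C9, C2, C5 and C4 form a ring of four atoms. The product `C[C:9](C)(C)[C:2](=O)[CH2:5][CH:4]=O` has a new carbon chain in which C5 is a methylene group between two carbonyl carbons: C2 now bears C9, C5 and its oxygen as a ketone, and C4 bears C5, its hydrogen and its oxygen as an aldehyde. In this class two molecules meet at the saddle point; level, geometries and harmonic frequencies: B3LYP-D3(BJ)/def2-SVP; ideal gases, 298.15 K, 1 atm each; barriers count from the separated molecules. A free energy of activation holds more than the electronic barrier: the changes in zero-point energy and thermal enthalpy, and the entropy change times minus the temperature. A correction of +13.0 kcal/mol leads from this step's barrier of 62.2 kcal/mol in electronic energy to 75.2 kcal/mol in free energy. At the saddle point the two partners travel and tumble as one body; the free motion that is lost shows in the entropy term, +12.7 kcal/mol by itself. Four in five of 186 counted steps of the class show a correction from +12.2 kcal/mol to +15.2 kcal/mol, median +13.8 kcal/mol; this step's correction lies inside that range. On a further step of the class add 13.8 kcal/mol to the electronic barrier and keep a margin of 1.6 kcal/mol: that held in at least four of five counted steps. Applied here the rule yields 76.0 kcal/mol, the calculation 75.2 kcal/mol; that leaves 0.8 kcal/mol, which is inside the margin.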